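`[CH:8]#[N+:4][CH2-:7].Brc1ccc([C:6]#[CH:3])cc1>>Brc1ccc([C:6]2=[CH:3][CH:8]=[N:4][CH2:7]2)cc1`

`c1ccc([C:8]#[N+:4][CH2-:7])cc1.Brc1ccc([C:6]#[CH:3])cc1>>Brc1ccc([C:6]2=[CH:3][C:8](c3ccccc3)=[N:4][CH2:7]2)cc1`

Taken from left to right as drawn, each of the two reactions is a 1,3-dipolar cycloaddition of a nitrile ylide to an alkyne.

Same in both reactions: the alkyne on the left-hand side, with a hydrogen on C3 and a para-bromophenyl ring on C6, and the three-atom chain of the ylide, C8 triple-bonded to N4 and N4 singly bonded to C7, a methylene end. Formal charges on that chain: plus on N4, minus on C7. The right-hand side of each reaction is one molecule, and it holds a five-membered ring with one nitrogen in it. Ring sequence, for later: C6, C3, C8, N4, C7, back to C6. Two bonds form: C8-C3 and C7-C6. Nothing breaks outright. C3-C6 is a triple bond on the left-hand side and a double bond in the ring. The carbon-nitrogen triple bond of the ylide is a double bond on the right-hand side, and the formal charges are gone. The one group that changes sits on C8: the hydrogen member has a hydrogen there, the phenyl member a phenyl group. On the left-hand side that group is on the carbon end of the ylide chain. On the right-hand side it is on the ring carbon between C3 and N4. Either way, it stands directly on an atom whose bonds change.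

Only the level changes; the reaction energies stay electronic and in the gas phase; at neither level is a structure relaxed again: reactants and products stand as optimised at B3LYP-D3(BJ)/def2-SVP; a difference of 1.0 kcal/mol or less is too close to call; above that, the lower reaction energy is the more negative or less positive one; for both members the reaction energy is taken between the separate, relaxed molecules of the two sides, right-hand side less left-hand side. At M06-2X/def2-TZVP the reaction energy of the hydrogen member is -91.8 kcal/mol and that of the phenyl member -92.5 kcal/mol; with a difference of 0.7 kcal/mol no lower member is named. The reaction energies at ωB97M-V/def2-TZVP are -95.8 kcal/mol (the hydrogen member) and -97.0 kcal/mol (the phenyl member), so that the phenyl member lies 1.2 kcal/mol lower. Subtracting the hydrogen member's reaction energy from the phenyl member's gives the energy of a formal exchange: the phenyl member's reaction forwards, the hydrogen member's backwards. From M06-2X/def2-TZVP to ωB97M-V/def2-TZVP, -4.0 kcal/mol is the shift of the hydrogen member's reaction energy and -4.5 kcal/mol that of the phenyl member's; the difference was -0.7 kcal/mol and becomes -1.2 kcal/mol: a change of 0.5 kcal/mol. From 305 reactions of this class 330 pairs were formed and counted: the median shift of a reaction energy is 4.7 kcal/mol in size, the median change of a difference 0.2 kcal/mol; eight in ten differences change by 0.5 kcal/mol or less; for the 187 pairs that can be ranked at M06-2X/def2-TZVP, the ranking at ωB97M-V/def2-TZVP is the same in 174, reversed in none and too close to call in 13; the pairs counted for the class include this pair. If a further pair from the class is to be judged, estimate the difference at ωB97M-V/def2-TZVP by the one at M06-2X/def2-TZVP; eight times out of ten the two lie within 0.5 kcal/mol; in 174 of the 187 ranked pairs the lower member stays the same; a difference changes by 0.2 kcal/mol in the median, a reaction energy on its own shifts by 4.7 kcal/mol: at least twice as much; what is measured is the change of level, not the error of either level. Held against that rule, this pair's difference changes by 0.5 kcal/mol, within the rule's 0.5 kcal/mol; at M06-2X/def2-TZVP no lower member can be named, while at ωB97M-V/def2-TZVP the phenyl member lies lower.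

How often such an estimate holds was counted on some computed cases of the class; for further cases it may hold less often.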